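How high is the barrier for this step, and how far has the hydrogen moved at the saddle point?

Let us take it the way a forecaster met it. The forecaster saw the structures, the bonds that change and what was asked, and it saw no number of the calculation. The step as drawn: `c1(-c2cc(F)c(cc2)C(F)(F)F)nsc(NC(c2ccc(cc2)N([C:9]([O:6][C:3]([CH3:5])(C)C)=[O:4])c2ccncn2)=O)n1>>[CH2:5]=[C:3](C)C.c1(c(cc(-c2nc(sn2)NC(c2ccc(N([C:9](=[O:6])[OH:4])c3ncncc3)cc2)=O)cc1)F)C(F)(F)F`.

The drawing shows a loss of isobutene from a tert-butyl carbamate.

Read the left side slowly. C3 is a tertiary carbon that bears two methyl groups and C5, and it is bonded to O6. H5 sits on C5. C9 is the carbonyl carbon, double-bonded to O4 and single-bonded to O6 and to a nitrogen. That nitrogen carries an aryl ring and a pyrimidine ring. Set the two sides against each other: O4-H5 forms, while C3-O6 and C5-H5 break. As drawn, C9-O4 falls to a single bond, O6-C9 becomes a double bond, and C3-C5 turns into a double bond.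

What would someone reason from this alone? The forecaster pictured the transition state as a tert-butyl cation paired with a carbamate anion. It reasoned that the tertiary centre C3 would carry positive charge well. The forecaster expected that ion pair to be costly in the gas phase. The forecaster judged that the two rings would draw the nitrogen lone pair away from the carbonyl. That should make the carbamate a better leaving anion and should lower the barrier somewhat. The forecaster thought that O4 would become a weaker base, and it reasoned that this would partly offset the gain. The barrier should then come out slightly lower than for a simple tert-butyl carbamate. The forecaster expected C5-H5 to be clearly stretched. It reasoned that the anion-like oxygen would be a strong acceptor and that the cation-like methyl group would be a strong donor. The forecaster concluded that O4-H5 should be only slightly longer than C5-H5.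

Now to the calculation.

A neural network potential named OrbMol v2 gave geometries and energies. The potential approximates ωB97M-V/def2-TZVPD. Electronic energies were corrected by a small network trained on related steps at the potential's target DFT level.

One note on the energies: gas-phase electronic energy is meant, measured from the minimum at the start of the path. This step has an activation barrier of 39.2 kcal/mol; the blind forecast of 37.5 kcal/mol for the barrier lay 1.7 kcal/mol too low. For the step as a whole there is an energy of reaction of 9.5 kcal/mol from one end of the path to the other, where the products stay together as one complex. A single initial conformer underlies the barrier.

Next, the bonds themselves. The reactant has a C3-O6 separation of 1.47 Å at the path's start and a C5-H5 distance of 1.09 Å at the reactant end of the path. The product has an O4-H5 distance of 0.98 Å at the path's product end.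

How far have the bonds changed at the saddle point? To answer that, the Wiberg bond orders come from GFN2-xTB. The carbon skeleton shows C3-O6 with a bond order of 0.17 at the saddle point and C3-C5 with a bond order of 1.35. At the carbonyl carbon C9 we find C9-O4 with a bond order of 1.39 and O6-C9 with a bond order of 1.47. The hydrogen H5 has C5-H5 with a bond order of 0.57 and O4-H5 with a bond order of 0.24.

Now the lengths in that same picture. The oxygen of the breaking carbon-oxygen bond stands at a C3-O6 distance of 2.25 Å at the saddle point. On the carbon side of the transferring hydrogen, the computed structure shows C5-H5 of length 1.23 Å at the transition state; the forecast of 1.28 Å for C5-H5 came out 0.05 Å too long. On the oxygen side, the computed structure has O4-H5 measuring 1.45 Å in the transition state; the forecast of 1.35 Å for O4-H5 turned out 0.10 Å too short. Electronic energies include no zero-point energy, while a hydrogen moves in this step.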